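Here is today's step, class: `Fc1cccc(/[CH:3]=[S+:1]/[O-:6])c1.CS[CH:7]=[CH2:5]>>CS[C@H:7]1[C@@H:3](c2cccc(F)c2)[S:1][O:6][CH2:5]1`. What comes to mind when you see only these structures? The forecaster thought that the molecule with sulfur and oxygen should act as a three-atom dipole, with C3 and O6 as its two ends. The forecaster assumed that the alkene would be the two-atom component.

The step drawn here, read from left to right, is a 1,3-dipolar cycloaddition of a sulfine (a thiocarbonyl oxide) to an alkene.

Partner A is `[O-:6]/[S+:1]=[CH:3]/c1cccc(F)c1`, which bears S1, C3 and O6, and partner B is `[CH2:5]=[CH:7]SC`, which bears C5 and C7.

Now read the drawing with me. S1 sits between C3 and O6, with a formal plus charge on S1 and a formal minus charge on O6. C3 carries the fluorophenyl group. C7 carries the methylthio group, and C5 is the methylene end of the alkene. The product joins C3 to C7 and O6 to C5, so a five-membered ring closes through C3, S1, O6, C5 and C7. Two bonds form, C3-C7 and O6-C5, and C7-C5 drops to a single bond, as does C3-S1.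

What did the forecaster make of those groups? It reasoned that the fluorophenyl group should make C3 the more electrophilic end. The forecaster reasoned that the methylthio group should stabilize positive charge developing at C7. The forecaster took the two components to be matched in that sense, which is mistaken for the orientation drawn: C3 bonds to C7, whereas the methylthio group makes C5 the nucleophilic carbon. The forecaster expected C3-C7 to be a close contact at the transition state and O6-C5 to be notably longer. It reasoned that oxygen should reach the methylene end only once the carbon-carbon contact had organized the geometry.

And how high a barrier? The forecaster reasoned that a soft, polarizable sulfine and an electron-rich alkene should not need much distortion. The forecaster inferred a figure for the barrier from that. The forecaster judged that one bond tight and the other still open should make the transition state central. Hold those expectations in mind while we open the calculation, and we will take them one at a time.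

The path has a single stage. How long is the carbon-carbon contact at the saddle point? The optimised structure has C3-C7 measuring 2.35 Å at the transition state. The forecast of 2.15 Å for C3-C7 is 0.20 Å shorter than the calculated value.

And the oxygen end of the dipole? Here the saddle point shows O6-C5 measuring 1.97 Å. The forecast of 2.50 Å for O6-C5 is 0.53 Å longer than the calculated value.

Where do these two bonds finish once the ring is closed? The path ends with C3-C7 measuring 1.57 Å at the product end of the path and O6-C5 measuring 1.42 Å.

Lengths are one view of the saddle point, and electrons give you another. You need one convention for that: bond orders are Wiberg bond orders in the IAO basis and charges are IAO charges, at B3LYP-D3(BJ)/def2-SVP.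

Where does the charge go? Partner A has taken up 0.16 e of charge at the transition state, and partner B has given up 0.16 e of charge at the transition state. Take one atom from each molecule and compare its two values. Partner A offers O6 with a charge of -0.77 e at the reactant end of the path and O6 with a charge of -0.66 e at the transition state. Partner B offers C5 with a charge of -0.32 e at the reactant end of the path and C5 with a charge of -0.17 e at the transition state.

How far have the new bonds come? The bond order of C3-C7 at the transition state, 0.31, is smaller than that of O6-C5, 0.43. Set against the whole path, C3-C7 stands at 32% of its change in bond order at the transition state, and O6-C5 stands at 44% of its change in bond order. The bonds already present in the two molecules stand at a bond order of 1.24 for C3-S1, a bond order of 1.45 for C7-C5 and a bond order of 1.10 for O6-S1. Now put the two new bonds side by side once more: the two forming bonds have made 38% of their change in bond order on average. The blind forecast that the transition state would be central does not hold: the saddle point is early.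

That leaves the energies, so here is the convention for them. What follows is electronic energy at PBE0-D3(BJ)/def2-TZVP on geometries from B3LYP-D3(BJ)/def2-SVP in the gas phase wherever nothing else is named, with each barrier counted from the separated molecules.

What does the whole step come to, from one end to the other? The calculation arrives at a reaction energy of -31.6 kcal/mol in electronic energy between the separate, relaxed molecules of the two sides at PBE0-D3(BJ)/def2-TZVP//B3LYP-D3(BJ)/def2-SVP in the gas phase.

And what does it cost to reach the saddle point? Split the climb into two parts: the distortion of each molecule, and then the interaction of the two distorted molecules. The 12.8 kcal/mol of electronic energy to distort partner A, the 8.7 kcal/mol of electronic energy to distort partner B and the electronic interaction energy of -15.9 kcal/mol between them add up to the barrier of 5.6 kcal/mol in electronic energy above the separated molecules at B3LYP-D3(BJ)/def2-SVP in the gas phase.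

You may ask what a continuum around the molecules does to that climb. Take two cases. Going from the gas phase to the SMD (solvation model based on density) continuum model of toluene at B3LYP-D3(BJ)/def2-SVP, in electronic energy, raises the barrier, counted from the separated molecules, by 1.5 kcal/mol. Going from the gas phase to the SMD (solvation model based on density) continuum model of acetonitrile at B3LYP-D3(BJ)/def2-SVP, in electronic energy, raises the barrier, counted from the separated molecules, by 2.2 kcal/mol.

Back to the isolated molecules, then. How high does the barrier stand when you keep the geometries and change the method? With the saddle point and the minima on both sides kept as optimised at B3LYP-D3(BJ)/def2-SVP, the barrier in electronic energy above the separated molecules in the gas phase comes to 5.6 kcal/mol at B3LYP-D3(BJ)/def2-SVP, 19.0 kcal/mol at B3LYP/6-31G(d), 14.9 kcal/mol at B3LYP-D3(BJ)/def2-TZVP, 17.4 kcal/mol at M06-2X/def2-TZVP and 14.0 kcal/mol at PBE0-D3(BJ)/def2-TZVP. The blind forecast of 13.0 kcal/mol for the barrier in electronic energy above the separated molecules at PBE0-D3(BJ)/def2-TZVP//B3LYP-D3(BJ)/def2-SVP in the gas phase lies 1.0 kcal/mol under the calculated value and counts as a hit.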